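Which groups stand on or next to the reacting atoms of `C[C:4](=[CH2:8])[CH-:2][N+:9](c1ccncc1)=[CH2:7]>>C[C:4]1=[CH:2][N:9](c2ccncc2)[CH2:7][CH2:8]1`? As drawn, from left to right, this step is a 1,5-electrocyclisation of a C-vinyl azomethine ylide.

What does the reactant carry at its two ends? C7 is a methylene end with a double bond to N9, and C8 is a methylene end with a double bond to C4. Neither end bears anything beyond its two hydrogens. C4 carries a methyl group and is joined to C2. C2 bears one hydrogen and the formal negative charge, and it links C4 to N9. N9 bears the formal positive charge and a pyridine ring, attached through the carbon opposite the ring nitrogen.

What stands on the product side? The product, `C[C:4]1=[CH:2][N:9](c2ccncc2)[CH2:7][CH2:8]1`, is a five-membered ring of four carbons and one nitrogen, in the order N9, C2, C4, C8, C7, and it bears no formal charge.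

Which bonds differ between the two sides? C7-C8 is the new bond, and it closes the ring. No connection between atoms is gone. C2-C4 rises to a double bond, while C4-C8 drops to a single bond and N9-C7 drops to a single bond. N9 now has three single bonds, to C2, C7 and the pyridine ring.

By reaction energy is meant the difference between the reactant and the product, each at its lowest located minimum; the two levels differ in how the energy is computed, not in the structures: the geometries are those of B3LYP-D3(BJ)/def2-SVP; all energies are electronic energies in the gas phase.

This step's reaction energy is -49.7 kcal/mol at B3LYP-D3(BJ)/def2-SVP and -53.8 kcal/mol at ωB97M-V/def2-TZVP; that is a shift of -4.1 kcal/mol.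

In this class, with 169 steps counted, the median shift is -6.9 kcal/mol and eight of ten fall between -8.1 kcal/mol and -4.1 kcal/mol; among those counted, this step lies at the upper end of that span.

Given a further step of the class, take 6.9 kcal/mol off the value at B3LYP-D3(BJ)/def2-SVP, and the result estimates that step's reaction energy at ωB97M-V/def2-TZVP, allowing 2.8 kcal/mol, as far as that span reaches from the median; the margin is on the shift between the two levels alone, not on how accurate either level is.

Applied to this step, the rule turns -49.7 kcal/mol into -56.6 kcal/mol (less 6.9 kcal/mol); the calculation at ωB97M-V/def2-TZVP has -53.8 kcal/mol; the difference, 2.8 kcal/mol, is inside the margin; if the 6.9 kcal/mol is left out, the gap comes to 4.1 kcal/mol.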